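`CCO[C@:6]1(C)[CH:5]=[CH:4][CH2:8]1`

An ethoxy group and a methyl group both sit on one ring carbon, C6. Beside it stand C5, a ring carbon with one hydrogen, and C8, a methylene carbon with two. The reaction as drawn is `CCO[C@:6]1(C)[CH:5]=[CH:4][CH2:8]1>>CCO/[C:6](C)=[CH:5]\[CH:4]=[CH2:8]`. The step drawn here, read from left to right, is an electrocyclic ring opening of a cyclobutene.

The ring of the reactant holds four carbons, C6, C5, C4 and C8, and one double bond, C5-C4. C5 and C4 each bear one hydrogen and no other group. C8 is bonded to C4 and to C6. C6 carries four different groups: the ethoxy oxygen, the methyl group, C5 and C8. The reactant is drawn with a defined configuration at this centre. The oxygen is attached to the ring at C6 alone, and the ethyl part of the ethoxy group stands outside the reacting atoms. The molecule is neutral, and no atom enters or leaves, so reactant and product are isomers.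

C6-C8 breaks, and this opens the ring. C6-C5 rises to a double bond, C4-C8 rises to a double bond, and C5-C4 drops to a single bond. The product is an open chain of four carbons, a diene whose two double bonds are joined through C5-C4. C6 now bears the ethoxy oxygen and the methyl group on a double-bond carbon, and C8 is a methylene end. The defined centre at C6 is gone. In its place the C6-C5 double bond is drawn with a defined geometry, the ethoxy oxygen and C4 on the same side and the methyl group on the opposite side.

Both barriers count from the reactant at its lowest located minimum, at B3LYP-D3(BJ)/def2-SVP in the gas phase, with geometries and harmonic frequencies of that level; in this class one molecule passes through the saddle point. Vibrations keep half a quantum each even at absolute zero: the zero-point energy; its change on the way to the saddle point goes into the barrier. In electronic energy 42.9 kcal/mol, with zero-point energy 40.7 kcal/mol: this reaction's correction comes to -2.2 kcal/mol. 208 reactions of the class are counted: their median correction is -1.8 kcal/mol, and four of five run from -2.1 kcal/mol to -1.6 kcal/mol. A margin of 0.3 kcal/mol around the electronic barrier less 1.8 kcal/mol took in at least four in five of these reactions: keep it for a further reaction. What the median correction gives here, 41.1 kcal/mol, misses the computed 40.7 kcal/mol by 0.4 kcal/mol: outside the margin.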